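Start with the bonds you have to make and break, and read them off this drawing: `C[C:3](C)=[N+:1](C1CCCC1)[BH3-:6]>>C[CH:3](C)[N:1](C1CCCC1)[BH2:6]`. H6 stands on boron B6 at the left and on C3 at the right, so B6-H6 breaks and H6-C3 forms. C3-N1 drops to a single bond. C3 carries two methyl groups, N1 a cyclopentyl ring, and you will see both groups unchanged on the right. What about the charges? The plus on N1 and the minus on B6 of the drawing are gone on the right.

The step drawn here, read from left to right, is a hydride shift from boron to carbon in the Lewis adduct of a borane and an imine. The step starts from the Lewis adduct of the borane and the imine, and the B-N bond stays; the saddle point and the path are computed here for that adduct alone, in the gas phase.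

Now, what do you want to know? How high is the barrier? And when somebody quotes you the barrier, which number do they mean? Does the kind of energy move it? From which zero is it counted?

Let us fix the ground rules: unless something else is named, an energy here is an electronic energy at ωB97M-V/def2-TZVP on geometries from B3LYP-D3(BJ)/def2-SVP in the gas phase and a barrier is counted from the reactant at its lowest located minimum. The step then has a 25.1 kcal/mol barrier at ωB97M-V/def2-TZVP//B3LYP-D3(BJ)/def2-SVP in the gas phase, in electronic energy, above the reactant at its lowest located minimum.

Take zero-point energy on board, and you get a 23.6 kcal/mol barrier at ωB97M-V/def2-TZVP//B3LYP-D3(BJ)/def2-SVP in the gas phase, in electronic energy with zero-point energy, above the reactant at its lowest located minimum. Pass to enthalpy, and the step shows a 23.3 kcal/mol barrier at ωB97M-V/def2-TZVP//B3LYP-D3(BJ)/def2-SVP in the gas phase, in enthalpy, above the reactant at its lowest located minimum. Free energy comes next, and here you have a 24.4 kcal/mol barrier at ωB97M-V/def2-TZVP//B3LYP-D3(BJ)/def2-SVP in the gas phase, in free energy (harmonic, 1 atm), above the reactant at its lowest located minimum.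

How are the low modes treated? The treatment after Grimme places each vibration's entropy between that of a harmonic oscillator and that of a free rotor, the softer the vibration the closer to the rotor, while zero-point energy and enthalpy stay harmonic. With that treatment the step has a 24.1 kcal/mol barrier at ωB97M-V/def2-TZVP//B3LYP-D3(BJ)/def2-SVP in the gas phase, in free energy (low modes after Grimme, 1 atm), above the reactant at its lowest located minimum.

Last comes the standard state. The harmonic count gives a 24.4 kcal/mol barrier at ωB97M-V/def2-TZVP//B3LYP-D3(BJ)/def2-SVP in the gas phase, in free energy (harmonic, 1 M), above the reactant at its lowest located minimum. The count after Grimme gives a 24.1 kcal/mol barrier at ωB97M-V/def2-TZVP//B3LYP-D3(BJ)/def2-SVP in the gas phase, in free energy (low modes after Grimme, 1 M), above the reactant at its lowest located minimum.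

Every barrier so far shares one zero. Is there a second on offer? There is, and the step then has a 22.8 kcal/mol barrier at ωB97M-V/def2-TZVP//B3LYP-D3(BJ)/def2-SVP in the gas phase, in electronic energy, above the minimum at the reactant end of the path.

Where does the step lead? The path has a -23.8 kcal/mol reaction energy at ωB97M-V/def2-TZVP//B3LYP-D3(BJ)/def2-SVP in the gas phase, in electronic energy, between the minima at the two ends of the path. The step shows a -23.7 kcal/mol reaction energy at B3LYP-D3(BJ)/def2-SVP in the gas phase, in electronic energy, between the minima at the two ends of the path.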